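Student: What does it take for the trifluoromethyl radical to react with this substrate?

Tutor: How far apart do the two reacting carbons stand at the saddle point, and how high is the barrier there? Take the reaction as drawn, with labels on the reacting atoms: `N(C(=O)c1c(NO)[cH:4][c:8](-c2ccc(Cl)cc2)oc1=O)CCO.F[C:7](F)F>>c1(Cl)ccc([C:8]2[C@@H:4]([C:7](F)(F)F)C(NO)=C(C(NCCO)=O)C(O2)=O)cc1`.

The drawing shows an addition of a small carbon radical to a ring carbon of a six-membered aromatic ring.

Now let us read the structures patiently. C7 is the radical carbon and carries three fluorine atoms. C4 is a ring carbon with one hydrogen. On one side of it stands C8, which bears the chlorophenyl group and the ring oxygen; on the other stands the ring carbon with the hydroxyamino group. The next ring carbon holds the amide side chain with its hydroxyethyl group, and it sits beside the ring carbonyl. As drawn, one bond forms, C4-C7, and no bond breaks. In the product, C4 carries its hydrogen and the new trifluoromethyl group, and C4-C8 drops to a single bond.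

That gives us two questions. How far apart are C4 and C7 at the transition state? And how long is the ring bond C4-C8 there, beside the two drawn sides?

The forming bond shows C4-C7 of length 2.26 Å at the saddle point, and then C4-C7 at 1.54 Å at the product end of the path. The ring bond measures C4-C8 at 1.34 Å at the path's reactant end, C4-C8 at 1.37 Å at the saddle and C4-C8 at 1.49 Å at the end of the path.

Now the cost. For the energies, the measure is gas-phase electronic energy, from the separate molecules. OrbMol v2 (a neural network potential) gave the coordinates and energies. The computation yields a barrier of 2.0 kcal/mol. And how does the step come out overall? It has a -31.2 kcal/mol reaction energy, between the separated, relaxed molecules of the two sides. The barrier comes from a single starting conformer. The potential aims to copy ωB97M-V/def2-TZVPD. The energy of the separated reactants was raised by four tenths of a kcal/mol, a shift fitted to DFT on like steps.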